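Exam question: what happens along the path of the reaction `CC(=O)/[CH:2]=[N+:5](\C)[CH2-:7].CNC(=O)[CH:1]=[CH2:9]>>CNC(=O)[C@@H:1]1[CH2:7][N:5](C)[C@H:2](C(C)=O)[CH2:9]1`, and how high is its barrier?

Two bonds have to be made, C2-C9 and C7-C1, and none is drawn as breaking. C9-C1 and C2-N5 each drop to a single bond. The partners can be read from the drawing. In `[CH2-:7]/[N+:5](C)=[CH:2]/C(C)=O` the reacting atoms are C2, N5 and C7: C2 carries the acetyl group and one hydrogen and is drawn double to N5, N5 carries a methyl group and the formal positive charge, and C7 is a methylene end with the formal negative charge. In `[CH2:9]=[CH:1]C(=O)NC` the reacting atoms are C1 and C9: C1 carries the methylcarbamoyl group, and C9 is a bare methylene end. The product `CNC(=O)[C@H:1]1[CH2:9][C@@H:2](C(C)=O)[N:5](C)[CH2:7]1` is a five-membered ring with one nitrogen and no formal charges. Going round the drawn ring, C1 is bonded to C7, C7 to N5, N5 to C2, C2 to C9, and C9 back to C1. The methylcarbamoyl group stays on C1, the acetyl group on C2 and the methyl group on N5.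

As drawn, from left to right, this step is a 1,3-dipolar cycloaddition of an azomethine ylide to an alkene. The shape of the transition state is endo, with the methylcarbamoyl group as the reference group. What remains open is where the transition state lies on the path, how high it stands, and what the two forming bonds look like on each side of it.

Throughout, unless something else is named, an energy here is an electronic energy at B3LYP-D3(BJ)/def2-SVP in the gas phase and a barrier is counted from the complex of the two partners. The bond orders are of Wiberg's kind, in the IAO basis.

Take the pairs C2 with C9 and C7 with C1: at 26% of the stretch of the path in which the bonds change, the electronic energy at B3LYP-D3(BJ)/def2-SVP in the gas phase is 3.3 kcal/mol above the complex of the two partners, with C2-C9 at 2.39 Å (bond order 0.24), C7-C1 at 2.51 Å (0.18).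

Where does the transition state lie? The transition state is reached at 36% of the stretch of the path in which the bonds change.

How high does it stand? The calculation gives a 3.8 kcal/mol barrier at B3LYP-D3(BJ)/def2-SVP in the gas phase, in electronic energy, above the complex of the two partners. Beside it stands a 4.8 kcal/mol barrier at ωB97M-V/def2-TZVP//B3LYP-D3(BJ)/def2-SVP in the gas phase, in electronic energy, above the complex of the two partners.

Is the transition state early or late by the bond orders? Early or late is judged here by the bond orders: on average the two forming bonds have come 28% of their way at the transition state (early under 40%, late over 60%), which makes it early; the place on the way, in per cent of the stretch, is a second measure. The path has a single stage.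

Now read C2-C9 and C7-C1 again: at 99% of the stretch of the path in which the bonds change, the electronic energy at B3LYP-D3(BJ)/def2-SVP in the gas phase is 31.3 kcal/mol below the complex of the two partners, with C2-C9 at 1.63 Å (bond order 0.92), C7-C1 at 1.68 Å (0.89).

The path goes on beyond the point at 99% of that stretch: the energy there is still 6.7 kcal/mol above the minimum at the product end of the path. The step comes out with a -38.0 kcal/mol reaction energy at B3LYP-D3(BJ)/def2-SVP in the gas phase, in electronic energy, between the minima at the two ends of the path. For steps of this kind the more reliable ωB97M-V/def2-TZVP puts the reaction energy about 9 kcal/mol lower than B3LYP-D3(BJ)/def2-SVP does, which would make it about -47 kcal/mol for this step.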